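What could the forecaster see? It could see the structures, the bonds that change, the level, the medium and the question. It could see no number from the calculation. I start where it started, with the drawing.

The step as drawn: `COC[C:4](C)=[O+:1][BH-:6](C)C>>COC[C@H:4](C)[O:1][B:6](C)C`.

I read the left side. B6 carries H6, two methyl groups and O1. O1 is doubly bonded to C4. C4 also carries a methyl group and a methoxymethyl group. The formal plus sits on O1 and the formal minus on B6. Now the right side. The former H6 stands on C4, O1 links C4 to B6, and the formal charges are gone. So H6-C4 forms and B6-H6 breaks. C4-O1 drops to a single bond.

As drawn, from left to right, this step is a hydride shift from boron to carbon in the Lewis adduct of a borane and a carbonyl compound.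

I retell the forecaster's reasoning now, before I touch a number. The forecaster reasoned that the formal plus on O1 made C4 strongly electrophilic. It reasoned that the formal minus on B6 gave H6 hydridic character. It thought that the step neutralised charge and strengthened bonds. The forecaster expected a strongly downhill step. It thought that the hydrogen was small enough for the angle distortion to be tolerable. It thought that the two carbon groups on C4 would slow the arrival of H6 slightly. It reasoned that the ether oxygen would keep C4 electrophilic. It reasoned that the methyl groups on B6 would make H6 somewhat more donating. The forecaster inferred a figure for the barrier from these points.

The forecaster pictured the reactant as pre-organised. It concluded that a strongly downhill step from such a reactant should have an early transition state. It expected B6-H6 to be only moderately lengthened from its normal value there. It expected H6-C4 to be still quite long.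

Now I turn to the calculation. The energies need a frame. Unless something else is named, an energy here is an electronic energy at ωB97M-V/def2-TZVP on geometries from B3LYP-D3(BJ)/def2-SVP in the gas phase, and a barrier is counted from the reactant at its lowest located minimum. The step as a whole carries a reaction energy in electronic energy between the separate, relaxed molecules of the two sides at ωB97M-V/def2-TZVP//B3LYP-D3(BJ)/def2-SVP in the gas phase that comes to -41.3 kcal/mol.

Next I ask how high the climb is. The calculation gives a 12.2 kcal/mol barrier in electronic energy above the reactant at its lowest located minimum at ωB97M-V/def2-TZVP//B3LYP-D3(BJ)/def2-SVP in the gas phase. The blind forecast of 8.5 kcal/mol for the barrier in electronic energy above the reactant at its lowest located minimum at ωB97M-V/def2-TZVP//B3LYP-D3(BJ)/def2-SVP in the gas phase came out 3.7 kcal/mol too low.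

Now the geometry, one bond at a time. I take the bond that breaks. Here I read a B6-H6 distance of 1.23 Å at the reactant end of the path. Next comes a B6-H6 distance of 1.26 Å at the transition state. The forecast of 1.33 Å for B6-H6 came out 0.07 Å too long, which counts as a hit.

Now the bond that forms. I note an H6-C4 distance of 1.10 Å at the product end of the path. Beside it stands an H6-C4 distance of 1.96 Å at the transition state. The forecast of 1.50 Å for H6-C4 came out 0.46 Å too short.

Lengths are one measure. Charges and bond orders are the next. By bond order is meant the Wiberg bond order in the IAO basis, by charge the IAO charge, at B3LYP-D3(BJ)/def2-SVP. On boron I find B6 with a charge of 0.07 e at the reactant end of the path and B6 with a charge of 0.14 e at the transition state. The migrating hydrogen gives H6 with a charge of -0.07 e at the reactant end of the path and H6 with a charge of -0.03 e at the transition state. The receiving carbon gives C4 with a charge of 0.42 e at the reactant end of the path and C4 with a charge of 0.45 e at the transition state.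

Now the bonds themselves. The calculation shows an H6-C4 bond order of 0.09 and a B6-H6 bond order of 0.81. Around O1 it shows a C4-O1 bond order of 1.45 and a B6-O1 bond order of 0.46.

What does the path look like? The path runs in one stage.

How far have the bonds come at the saddle? I take them in turn. H6-C4 has made 9% of its change in bond order at the transition state. Then the bond that breaks: B6-H6 has made 14% of its change in bond order. I commit to one figure for the pair: the two forming and breaking bonds have made 11% of their change in bond order on average. As to the position on the path, the blind forecast that the transition state would be early holds: this is an early transition state.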